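In `FC(F)(F)/[CH:1]=[CH:5]/[CH:7]=[CH2:4].c1cncc(C[CH:8]=[O:6])c1>>FC(F)(F)[C@H:1]1[CH:5]=[CH:7][CH2:4][O:6][C@H:8]1Cc1cccnc1`, the trifluoromethyl group sits on C1, one terminus of the diene, and C4 is an unsubstituted methylene end. C8 is the carbonyl carbon, double-bonded to O6, and it carries the pyridylmethyl group. Two bonds form, C1-C8 and C4-O6, and a six-membered ring closes. C5-C7 rises to a double bond, and C1-C5 drops to a single bond, as do C7-C4 and C8-O6. The step drawn here, read from left to right, is a hetero-Diels-Alder reaction of a diene with a heterodienophile.

The forecaster reasoned that a carbonyl group without acid activation would be harder to engage than an all-carbon partner, because its pi bond would be strong and polar. The forecaster reasoned that C8 would be the electrophilic end and would need an electron-rich diene. It argued that the trifluoromethyl group on C1 would drain electron density from the diene at the very atom that would have to attack C8, and that this would raise the barrier. The forecaster judged that two pi bonds would be traded for two new single bonds as a ring closed, and that the step should be downhill. It reasoned that the strong carbonyl pi bond should leave a smaller driving force than an all-carbon cycloaddition would have.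

Unless something else is named, barriers are counted from the separated molecules and given in electronic energy, in the gas phase, at ωB97M-V/def2-TZVP//B3LYP-D3(BJ)/def2-SVP. The saddle point is endo, and its reacting atoms form a ring of six atoms. The calculation arrives at a barrier that comes to 22.4 kcal/mol in electronic energy above the separated molecules at ωB97M-V/def2-TZVP//B3LYP-D3(BJ)/def2-SVP in the gas phase. On the height of this climb, the blind forecast of 29.0 kcal/mol for the barrier in electronic energy above the separated molecules at ωB97M-V/def2-TZVP//B3LYP-D3(BJ)/def2-SVP in the gas phase was 6.6 kcal/mol too high.

The same structures can be taken to other levels. Keeping the structures of the saddle point and of the minima on both sides as B3LYP-D3(BJ)/def2-SVP gave them, the barrier in electronic energy above the separated molecules in the gas phase is 15.2 kcal/mol at B3LYP-D3(BJ)/def2-SVP, 21.5 kcal/mol at B3LYP-D3(BJ)/def2-TZVP, 18.8 kcal/mol at PBE0-D3(BJ)/def2-TZVP and 22.4 kcal/mol at ωB97M-V/def2-TZVP. Taking the level of the geometries as the reference, going from B3LYP-D3(BJ)/def2-SVP to B3LYP-D3(BJ)/def2-TZVP//B3LYP-D3(BJ)/def2-SVP, in electronic energy in the gas phase, raises the barrier, counted from the separated molecules, by 6.3 kcal/mol. In the same comparison, going from B3LYP-D3(BJ)/def2-SVP to PBE0-D3(BJ)/def2-TZVP//B3LYP-D3(BJ)/def2-SVP, in electronic energy in the gas phase, raises the barrier, counted from the separated molecules, by 3.6 kcal/mol.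

The step leads on to the dihydropyran ring. The path closes with a -17.1 kcal/mol reaction energy in electronic energy between the minima at the two ends of the path at ωB97M-V/def2-TZVP//B3LYP-D3(BJ)/def2-SVP in the gas phase. The step also shows a -15.4 kcal/mol reaction energy in electronic energy between the minima at the two ends of the path at B3LYP-D3(BJ)/def2-SVP in the gas phase. The calculation adds a -28.2 kcal/mol reaction energy in electronic energy between the separate, relaxed molecules of the two sides at ωB97M-V/def2-TZVP//B3LYP-D3(BJ)/def2-SVP in the gas phase. The blind forecast of -20.0 kcal/mol for the reaction energy in electronic energy between the separate, relaxed molecules of the two sides at ωB97M-V/def2-TZVP//B3LYP-D3(BJ)/def2-SVP in the gas phase was 8.2 kcal/mol too high.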